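In `[H]/N=[C:7](\N)[NH:5]C/[N:9]=[N:2]/[H]` the carbon C7 carries an imine nitrogen, an amino group and the nitrogen N5. N5 bears one hydrogen and is joined through a methylene group to N9. N9 is doubly bonded to N2, the end of the chain, which bears a hydrogen of its own.

What has to change to reach `[H]/N=[C:7](\N)[NH:2][N:9]1C[NH:5]1`? C7 keeps its imine and amino groups but is now attached to N2. N5 is now attached to N9, and with the methylene carbon these two nitrogens make up a three-membered ring as drawn.

Which bonds does that take? C7-N2 forms and N5-N9 forms, while N5-C7 breaks. N9-N2, drawn double on the left, drops to a single bond. The methylene group stays bonded to N5 and N9 throughout.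

What shape does the saddle point have? The reacting atoms N2, N9, N5 and C7 form a ring of four atoms there. The amidine carbon passes from N5 to N2 across this ring in the same step in which the two nitrogens N5 and N9 join.

Where do the structures come from? The saddle point and the minima on both sides of it were optimised at B3LYP-D3(BJ)/def2-SVP, and each further level is a single point on those structures. A convention for the energies is needed now: what follows is electronic energy at B3LYP-D3(BJ)/def2-SVP in the gas phase wherever nothing else is named, with each barrier counted from the minimum at the reactant end of the path.

How high is the barrier at each of the levels? As the calculations have it, keeping the structures of the saddle point and of the minima on both sides as B3LYP-D3(BJ)/def2-SVP gave them, the barrier in electronic energy above the minimum at the reactant end of the path in the gas phase is 92.6 kcal/mol at B3LYP-D3(BJ)/def2-SVP, 93.0 kcal/mol at B3LYP/def2-SVP, 89.2 kcal/mol at M06-2X/def2-TZVP and 89.0 kcal/mol at ωB97M-V/def2-TZVP.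

How does the product minimum lie against the reactant minimum? At the geometry's own level the calculation finds a reaction energy in electronic energy between the minima at the two ends of the path at B3LYP-D3(BJ)/def2-SVP in the gas phase that comes to 36.9 kcal/mol. Next comes a reaction energy in electronic energy between the minima at the two ends of the path at B3LYP/def2-SVP//B3LYP-D3(BJ)/def2-SVP in the gas phase that comes to 36.7 kcal/mol. The third level yields a reaction energy in electronic energy between the minima at the two ends of the path at M06-2X/def2-TZVP//B3LYP-D3(BJ)/def2-SVP in the gas phase that comes to 34.0 kcal/mol, and the fourth a reaction energy in electronic energy between the minima at the two ends of the path at ωB97M-V/def2-TZVP//B3LYP-D3(BJ)/def2-SVP in the gas phase that comes to 35.9 kcal/mol.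

What does the dispersion term do to the barrier? Here, at B3LYP-D3(BJ)/def2-SVP, in electronic energy, the D3(BJ) dispersion term moves the barrier, counted from the minimum at the reactant end of the path, by 0.3 kcal/mol, which counts as about the same.

How far do the two remaining levels stand from the geometry's own? For one of them, set against B3LYP-D3(BJ)/def2-SVP, M06-2X/def2-TZVP//B3LYP-D3(BJ)/def2-SVP lowers the barrier, counted from the minimum at the reactant end of the path, by 3.4 kcal/mol, both in electronic energy in the gas phase. For the other, set against B3LYP-D3(BJ)/def2-SVP, ωB97M-V/def2-TZVP//B3LYP-D3(BJ)/def2-SVP lowers the barrier, counted from the minimum at the reactant end of the path, by 3.6 kcal/mol, both in electronic energy in the gas phase.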